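The 3,5-difluorophenyl member is drawn as `[CH2:1]=[N+:3]=[N-:4].Fc1cc(F)cc([C:7]#[CH:6])c1>>Fc1cc(F)cc([C:7]2=[CH:6][N:4]=[N:3][CH2:1]2)c1`, and the pentafluorophenyl member as `[CH2:1]=[N+:3]=[N-:4].Fc1c(F)c(F)c([C:7]#[CH:6])c(F)c1F>>Fc1c(F)c(F)c([C:7]2=[CH:6][N:4]=[N:3][CH2:1]2)c(F)c1F`.

Taken from left to right as drawn, the one reaction is a 1,3-dipolar cycloaddition of a diazo compound to an alkyne and so is the other.

In the 3,5-difluorophenyl member and the pentafluorophenyl member alike, the left-hand side holds the same diazo compound, `[CH2:1]=[N+:3]=[N-:4]`, in which C1 is a methylene carbon, N3 carries a positive formal charge and N4 a negative one. Beside it stands a terminal alkyne, `Fc1cc(F)cc([C:7]#[CH:6])c1` in the 3,5-difluorophenyl member and `Fc1c(F)c(F)c([C:7]#[CH:6])c(F)c1F` in the pentafluorophenyl member. Its triple bond joins C7 to C6; C6 carries a hydrogen and C7 the aryl group. The right-hand side of each member is one molecule, `Fc1cc(F)cc([C:7]2=[CH:6][N:4]=[N:3][CH2:1]2)c1` and `Fc1c(F)c(F)c([C:7]2=[CH:6][N:4]=[N:3][CH2:1]2)c(F)c1F` respectively, built on a ring of five atoms: C7, C6, N4, N3 and C1.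

Two bonds form in both members: C1-C7 and N4-C6. No pair of atoms bonded on the left-hand side is parted on the right-hand side. C1-N3 drops to a single bond, and C7-C6 drops to a double bond. The formal charges on N3 and N4 are gone on the right-hand side.

The one group that is changed is the aryl group on C7. The 3,5-difluorophenyl member has fluorine on the two meta carbons of that ring and hydrogen on the other three free ring positions; the pentafluorophenyl member has fluorine on all five. On each side of each member, the group is bound directly to C7, an atom whose bonds change: at the alkyne end on the left-hand side, and as a member of the ring on the right-hand side. The fluorine atoms stand further off, on the ring carbons of the aryl group.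

Only the kind of energy changes; level and medium stay B3LYP-D3(BJ)/def2-SVP and the gas phase; either member's reaction energy is a difference between the separate, relaxed molecules of the two sides: right-hand side less left-hand side; the structures of reactants and products were optimised once, at B3LYP-D3(BJ)/def2-SVP, and their harmonic frequencies come from that level too; two reaction energies within 1.0 kcal/mol of each other are too close to call; otherwise the more negative one is named as the lower; free energy is meant at 298.15 K, with each molecule as an ideal gas at 1 atm; a product that is one molecule has less free motion than the two reactants had, and only the free energy counts that loss of entropy.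

For the reaction energy in electronic energy the calculation returns -55.1 kcal/mol for the 3,5-difluorophenyl member and -56.8 kcal/mol for the pentafluorophenyl member; the pentafluorophenyl member's reaction energy is the lower of the two, by 1.7 kcal/mol.

In free energy the reaction energy of the 3,5-difluorophenyl member is -38.2 kcal/mol and that of the pentafluorophenyl member -39.4 kcal/mol; the two differ by 1.2 kcal/mol, with the pentafluorophenyl member the lower.

Run the pentafluorophenyl member's reaction forwards and the 3,5-difluorophenyl member's backwards, on paper: the energy of that exchange is the pentafluorophenyl member's reaction energy less the 3,5-difluorophenyl member's.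

On going from electronic energy to free energy the reaction energy of the 3,5-difluorophenyl member shifts by +16.9 kcal/mol, the one of the pentafluorophenyl member by +17.4 kcal/mol; the difference between the two changes by 0.5 kcal/mol, from -1.7 kcal/mol to -1.2 kcal/mol.

Within the class (329 counted pairs from 315 reactions), 0.5 kcal/mol is the median size of a difference's change, 17.5 kcal/mol that of a reaction energy's shift; in eight pairs out of ten the change is 1.3 kcal/mol or less; a lower member can be named in electronic energy in 261 pairs: in free energy the same member is lower in 231, the other in none, and the call is too close in 30; this pair is part of that count.

Looking ahead to the next pair of this class, the difference in electronic energy serves as the estimate in free energy, to within 1.3 kcal/mol eight times out of ten; the ranking is kept in 231 of 261 ranked pairs; the 0.5 kcal/mol of a difference compares with 17.5 kcal/mol for a reaction energy on its own: at least double; agreement between the two settings is counted; the accuracy of the harmonic treatment is a separate matter.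

Carried over unchanged, this pair's difference would be off by 0.5 kcal/mol, within the 1.3 kcal/mol allowed; the pentafluorophenyl member stays the lower member, in electronic energy and in free energy.

How often such an estimate holds was counted on some computed cases of the class; for further cases it may hold less often.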